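At the reactant end of the path two separate molecules lie side by side, and every bond is still as drawn. The one partner is `O[CH:5]=[O:8]`, in which the carbon C5 bears a hydrogen atom and a hydroxyl group and is doubly bonded to the oxygen O8. The other partner is `N/[N:7]=[N:4]\O`, in which N7 and N4 are joined by a double bond; N7 carries an amino group and N4 carries a hydroxyl group. The product is `N[N:7]1[O:8][CH:5](O)[N:4]1O`, a ring of four atoms made up of N7, O8, C5 and N4. Reading the two sides against each other gives the list of changes. N4-C5 forms and N7-O8 forms, and these two new bonds tie the partners into the ring. C5-O8 drops to a single bond, and N4-N7 drops to a single bond as well. The substituents keep their places: the amino group stays on N7, one hydroxyl group stays on N4 and the other on C5. All four reacting atoms are ring atoms of the product, and in the transition state they likewise form a ring of four atoms.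

Three things are open. How high does the energy stand along the way? Where on the path does the transition state lie? And how do the two new bonds compare when that point is reached?

Two conventions are needed before the path is followed. For the energies, the level is B3LYP-D3(BJ)/def2-SVP in the gas phase and the energies are given in electronic energy, unless something else is named; a barrier is counted from the complex of the two partners. For the state of the bonds, bond orders are Wiberg bond orders in the IAO basis.

The place to look at the start of the stretch is the pair of gaps across which the ring has to close, from N4 to C5 and from N7 to O8. The calculation gives that at 1% of the stretch of the path in which the bonds change the electronic energy at B3LYP-D3(BJ)/def2-SVP in the gas phase is 25.4 kcal/mol above the complex of the two partners, with N4-C5 at 2.21 Å (bond order 0.08), N7-O8 at 2.49 Å (0.01).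

The same two contacts are the thing to watch further along, near the middle of the stretch, each with its length and its bond order. There the calculation gives that at 51% of that stretch the energy is 70.5 kcal/mol, with N4-C5 at 1.71 Å (bond order 0.50), N7-O8 at 2.10 Å (0.16).

A measure of progress can be attached to each new bond separately. According to the calculation, N4-C5 reaches half of its change at 47% of the stretch of the path in which the bonds change. For the other contact, N7-O8 reaches half of its change at 67% of that stretch.

What is the course of the path as a whole? By the calculation, the path runs in one stage. Where is its top? The calculation finds that the transition state lies at 70% of the stretch of the path in which the bonds change, and judged by how far the bond changes have come, the transition state is late. How do the two ring-closing bonds stand there? The calculation shows that at the transition state, N7-O8 is less advanced than N4-C5.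

What remains is the height of the top itself. The calculation gives a barrier of 76.6 kcal/mol in electronic energy above the complex of the two partners at B3LYP-D3(BJ)/def2-SVP in the gas phase. On the same geometries the second treatment gives a barrier of 72.3 kcal/mol in electronic energy above the complex of the two partners at ωB97M-V/def2-TZVP//B3LYP-D3(BJ)/def2-SVP in the gas phase.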